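Question: how high is the barrier for the ring closure of `[CH2:5]=[C:6](C)[C:3](C)=[C:2](N)N` to `CC1=C(C)C(N)(N)C1`, how long is the new bond at the transition state, and where on the path does that transition state lie?

On seeing the structures, the forecaster thought of a thermal closure of a substituted butadiene to a cyclobutene. The drawn structures show the chain C5, C6, C3, C2, with two amino groups on C2 and a methyl group on each of C3 and C6. The ends of that chain are joined in the product, so the bond C2-C5 forms and a ring of four atoms results. In the drawing C2-C3 drops to a single bond, C3-C6 rises to a double bond, and C6-C5 drops to a single bond.

The forecaster reasoned that the lone pairs of the two amino groups are conjugated with the double bond at C2 in the open form. It reasoned that this conjugation would be lost once C2 becomes saturated. The methyl groups on the ring double bond were expected to help the product, but the forecaster judged that this help would fall short of the cost of the small ring and of the lost conjugation. The product should therefore lie above the reactant in energy, and the forecaster concluded that the transition state would be late. From a late transition state it expected a forming bond already rather short. On the barrier, the forecaster argued that a closure of four electrons would be costly in itself. It thought that the amino groups at the terminus would ease the reorganisation of the bonds, so the barrier was expected to come out below that of an unsubstituted diene.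

Now the calculation. For the geometry of the saddle point the calculation gives C2-C5 at 2.22 Å at the transition state, and the closed ring has C2-C5 at 1.58 Å at the product end of the path. For what comes next, by bond order is meant the Wiberg bond order in the IAO basis, by charge the IAO charge, at B3LYP-D3(BJ)/def2-SVP. The calculation gives a C2-C5 bond order of 0.46 at the transition state, and C2-C5 has made 46% of its change in bond order. The other three bonds of the ring show a C2-C3 bond order of 1.17, a C3-C6 bond order of 1.55 and a C6-C5 bond order of 1.30. As for the course of the path, along the path the bonds change in one stage. The charges at the two ends of the chain come next: the calculation finds C2 with a charge of 0.23 e at the reactant end of the path and C5 with a charge of -0.36 e. At the saddle point it finds C2 with a charge of 0.25 e at the transition state and C5 with a charge of -0.40 e.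

The energies remain, and energies are given in electronic energy at M06-2X/def2-TZVP//B3LYP-D3(BJ)/def2-SVP in the gas phase, unless something else is named, and a barrier is counted from the minimum at the reactant end of the path. The calculation gives a barrier of 44.2 kcal/mol in electronic energy above the minimum at the reactant end of the path at M06-2X/def2-TZVP//B3LYP-D3(BJ)/def2-SVP in the gas phase. For the closure as a whole it gives a reaction energy of 10.0 kcal/mol in electronic energy between the minima at the two ends of the path at M06-2X/def2-TZVP//B3LYP-D3(BJ)/def2-SVP in the gas phase.

The verdicts come guess by guess. On the height of the climb, the blind forecast of 38.0 kcal/mol for the barrier in electronic energy above the minimum at the reactant end of the path at M06-2X/def2-TZVP//B3LYP-D3(BJ)/def2-SVP in the gas phase came out 6.2 kcal/mol too low. On the new bond, the blind forecast of 2.08 Å for C2-C5 at the transition state came out 0.14 Å too short, which counts as a hit. On the place of the saddle point along the path, the blind forecast that the transition state would be late does not hold: the transition state is central.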